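Seeing `CC(C)[N:5]=[N+:2]=[N-:4].C/[CH:7]=[CH:1]/OC(F)(F)F>>CC(C)[N:5]1[N:2]=[N:4][C@@H:7](C)[C@@H:1]1OC(F)(F)F`, the forecaster thought of the oxygen on the alkene as a donor into the double bond. It reasoned that C7 would then be the nucleophilic carbon. It also reasoned that the trifluoromethyl group would temper this donation and leave the alkene only moderately activated.

What do the drawn structures settle? The step drawn here, read from left to right, is a 1,3-dipolar cycloaddition of an azide to an alkene. Partner A is `CC(C)[N:5]=[N+:2]=[N-:4]`, which bears N2, N4 and N5, and partner B is `C/[CH:7]=[CH:1]/OC(F)(F)F`, which bears C1 and C7. In the drawing N5 bears the isopropyl group, N2 is the middle nitrogen and N4 is the bare end of the chain. C1 bears the trifluoromethoxy group and C7 bears the methyl group. The bonds N5-C1 and N4-C7 form, and the product carries a five-membered ring of N5, N2, N4, C7 and C1.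

How high should the climb be? The forecaster argued that the azide would have to bend and that the alkene would have to give up conjugation with its oxygen. It judged that a moderately activated alkene would put the barrier between those of a strongly pushed dipole and an unactivated alkene.

How far apart should the reacting atoms stay at the top? The forecaster reasoned that N4-C7 would be the more advanced bond, since it would join the nucleophilic carbon to the electrophilic end of the azide. It expected N5-C1 to trail, with the nitrogen bearing the alkyl group on one side and a carbon whose oxygen substituent would want to stay planar on the other.

What should the transition state look like? The forecaster pictured an alkene only partly pyramidalized. The forecaster concluded that the transition state would be central, with bond formation roughly midway.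

Now to the energy. The setting, unless another is named: electronic energy, ωB97M-V/def2-TZVP//B3LYP-D3(BJ)/def2-SVP, the gas phase, with a barrier measured from the complex of the two partners. In the calculation the climb comes out as a barrier of 25.4 kcal/mol at ωB97M-V/def2-TZVP//B3LYP-D3(BJ)/def2-SVP in the gas phase, in electronic energy, above the complex of the two partners; the blind forecast of 19.0 kcal/mol for the barrier in electronic energy above the complex of the two partners at ωB97M-V/def2-TZVP//B3LYP-D3(BJ)/def2-SVP in the gas phase was 6.4 kcal/mol too low.

What does each partner pay to reach the saddle point? The electronic distortion energy of partner A at B3LYP-D3(BJ)/def2-SVP in the gas phase, 23.1 kcal/mol, is larger than that of partner B, 10.0 kcal/mol. Opposite this distortion stands an electronic interaction energy of -18.2 kcal/mol between the two distorted partners at the transition state at B3LYP-D3(BJ)/def2-SVP in the gas phase.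

How does the path run from end to end? Along the path the bonds change in one stage. The whole path carries a reaction energy of -29.5 kcal/mol at ωB97M-V/def2-TZVP//B3LYP-D3(BJ)/def2-SVP in the gas phase, in electronic energy, between the minima at the two ends of the path.

Where do the new bonds stand at the saddle point? The optimised structure has an N5-C1 distance of 2.13 Å at the transition state, and the forecast of 2.32 Å for N5-C1 was 0.19 Å too long. The other new bond appears as an N4-C7 distance of 2.12 Å; the forecast of 2.12 Å for N4-C7 was exactly right, which counts as a hit. The product has an N5-C1 distance of 1.43 Å at the product end of the path and an N4-C7 distance of 1.48 Å.

How far have the bonds come at that point? Bond orders are Wiberg bond orders in the IAO basis and charges are IAO charges, at B3LYP-D3(BJ)/def2-SVP. The new bonds show N5-C1 with a bond order of 0.32 at the transition state and N4-C7 with a bond order of 0.38. N5-C1 has covered 31% of the way to its product bond order, and N4-C7 has covered 38% of the way to its product bond order. The bonds of the two partners show N5-N2 with a bond order of 1.43, N2-N4 with a bond order of 2.05 and C1-C7 with a bond order of 1.49. The same structure has a synchronicity of 0.90 at the transition state. On average the two forming bonds stand at 35% of their change in bond order at the transition state. The blind forecast that the transition state would be central does not hold: the transition state is early.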